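I start with the ring of five reacting atoms at the saddle point, and I write down the step that holds them: `COC(=O)[C:9](C)=[N+:4]=[N-:3].CC[CH:1]=[S:8]>>CC[C@@H:1]1[N:3]=[N:4][C@:9](C)(C(=O)OC)[S:8]1`

The five atoms are C9, N4, N3, C1 and S8. As drawn, from left to right, this step is a 1,3-dipolar cycloaddition of a diazo compound to a thiocarbonyl group.

Now I read the structures. On the left, C9 carries a methyl group and an ester group. N4 sits between C9 and N3, and N3 is the end of the chain. In the partner, S8 is double-bonded to C1, and C1 carries an ethyl group. I see two new bonds. C9-S8 forms. N3-C1 forms. C9-N4 drops to a single bond. S8-C1 drops to a single bond. The product has a ring holding both new bonds, with C1 and C9 as its two stereocentres.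

The shape at the saddle point is s-trans: the oxygen of the carbonyl group on C9 lies on the side of its bond to C9 away from the double bond C9-N4.

The saddle point and the minima on both sides were optimised at B3LYP-D3(BJ)/def2-SVP in the gas phase. Every other level here is a single point on those geometries. That leaves three questions. How high is the barrier at the geometry's own level? What does each single-point level give? How far does each one differ from the geometry's own level?

I need the convention before any energy: unless something else is named, barriers are counted from the separated molecules and given in electronic energy, in the gas phase, at B3LYP-D3(BJ)/def2-SVP. I take the first question now. The step has a barrier of 0.9 kcal/mol at B3LYP-D3(BJ)/def2-SVP in the gas phase, in electronic energy, above the separated molecules. Where else can the count begin? The pair can meet in a complex, and the step also has a barrier of 9.7 kcal/mol at B3LYP-D3(BJ)/def2-SVP in the gas phase, in electronic energy, above the complex of the two partners. Counted from the complex of the two partners the barrier in electronic energy at B3LYP-D3(BJ)/def2-SVP in the gas phase is 8.8 kcal/mol higher than counted from the separated molecules. The depth of the complex is no sharp number here: in a double-zeta basis close partners borrow each other's basis functions, and that lowers both the complex and the transition state by a few kcal/mol against the separated molecules.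

On to the second question, with one level at a time. The first single-point level gives a barrier of 10.0 kcal/mol at B3LYP/6-31G(d)//B3LYP-D3(BJ)/def2-SVP in the gas phase, in electronic energy, above the separated molecules. The second single-point level gives a barrier of 3.1 kcal/mol at M06-2X/6-31G(d)//B3LYP-D3(BJ)/def2-SVP in the gas phase, in electronic energy, above the separated molecules.

What about the product side? I note a reaction energy of -27.7 kcal/mol at B3LYP-D3(BJ)/def2-SVP in the gas phase, in electronic energy, between the separate, relaxed molecules of the two sides. The first single-point level has a reaction energy of -19.9 kcal/mol at B3LYP/6-31G(d)//B3LYP-D3(BJ)/def2-SVP in the gas phase, in electronic energy, between the separate, relaxed molecules of the two sides. The second has a reaction energy of -34.4 kcal/mol at M06-2X/6-31G(d)//B3LYP-D3(BJ)/def2-SVP in the gas phase, in electronic energy, between the separate, relaxed molecules of the two sides.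

That leaves the third question, and I keep the same order of levels. I take the barrier alone. For the first single-point level, in electronic energy in the gas phase, the change from B3LYP-D3(BJ)/def2-SVP to B3LYP/6-31G(d)//B3LYP-D3(BJ)/def2-SVP raises the barrier, counted from the separated molecules, by 9.1 kcal/mol. For the second, in electronic energy in the gas phase, the change from B3LYP-D3(BJ)/def2-SVP to M06-2X/6-31G(d)//B3LYP-D3(BJ)/def2-SVP raises the barrier, counted from the separated molecules, by 2.2 kcal/mol.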